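Read the drawing with me: `O=[C:6]1[CH:3]=[C:5](C(F)(F)F)[CH2:7]1>>O=[C:6]=[CH:3][C:5](C(F)(F)F)=[CH2:7]`. What sits at the labelled atoms? C6 carries the carbonyl oxygen, C3 one hydrogen, C5 the trifluoromethyl group and C7 two hydrogens. As drawn, from left to right, this step is an electrocyclic ring opening of a cyclobutenone to a vinylketene. What is the molecule on the left, then? You have a four-membered carbon ring that holds a ketone and one ring double bond. And the molecule on the right? You have an open chain of four carbons, with the ketene unit at one end and a methylene end at the other. Which bond is gone? C6-C7 breaks, and the ring opens. What is new on the product side? C6-C3 rises to a double bond, and C5-C7 rises to a double bond, while C3-C5 drops to a single bond. Does any pair of atoms become bonded that was apart on the left? None does: each new bond is a second bond between atoms already joined. Are any formal charges drawn? You find none on either side. Throughout this class one molecule becomes another; for both reaction energies the reactant side's energy is taken off the product side's: a difference between the minima at the two ends of the path; everything here is at B3LYP-D3(BJ)/def2-SVP in the gas phase, the geometries and harmonic frequencies too. For this step the calculation gives a reaction energy of -5.9 kcal/mol in electronic energy and of -6.9 kcal/mol with zero-point energy: its correction is -1.0 kcal/mol. Every vibration keeps some energy even at absolute zero, its zero-point energy; no molecule is gained or lost here, so the correction reflects stiffer or softer vibrations, not more or fewer of them. For the 550 computed steps of whatever class in which one molecule becomes another, the largest with 23 non-hydrogen atoms, the corrections have their median at +0.3 kcal/mol; -1.0 kcal/mol to +2.1 kcal/mol holds four in five; where no class is known, nothing is added to the electronic reaction energy; keep a margin of 1.8 kcal/mol. -0.9 kcal/mol is the median correction of 127 counted steps of this one class; four in five of them lie from -1.3 kcal/mol to -0.5 kcal/mol; this step's own correction lies inside that range. On a further step of the class the estimate of the reaction energy with zero-point energy is its electronic reaction energy less 0.9 kcal/mol, give or take 0.4 kcal/mol (how far that range reaches from its median); what the margin covers is the correction's spread, not the error of a reaction energy. This step by the coarser rule: -5.9 kcal/mol unchanged, against -6.9 kcal/mol from the calculation, a gap of 1.0 kcal/mol, inside that rule's margin of 1.8 kcal/mol. By the class's rule the estimate is -5.9 kcal/mol less 0.9 kcal/mol, or -6.8 kcal/mol: a gap of 0.1 kcal/mol to the computed -6.9 kcal/mol, inside that rule's margin of 0.4 kcal/mol; here the class's rule comes nearer.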